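Question: which bonds change in `O=c1o[cH:4][cH:5][cH:1][cH:9]1.CC(C)(C)[C:3]#[CH:7]>>CC(C)(C)[C:3]1=[CH:7][C@H:9]2C(=O)O[C@@H:4]1[CH:5]=[CH:1]2`, and where does this step lie within its class?

The ring oxygen sits on C4 and the ester's carbonyl carbon on C9, while the tert-butyl group sits on C3 and a hydrogen on C7. As drawn, from left to right, this step is a Diels-Alder reaction of a 2-pyrone with an alkyne.

On the left stand two molecules. `O=c1[cH:9][cH:1][cH:5][cH:4]o1` is a six-membered cyclic ester: from the ring oxygen to the carbonyl carbon run C4, C5, C1 and C9, each carrying one hydrogen, with C5-C4 and C9-C1 drawn as double bonds and C1-C5 as a single bond. `[CH:7]#[C:3]C(C)(C)C` is an alkyne with the triple bond C7-C3. On the right stands one molecule, `CC(C)(C)[C:3]1=[CH:7][C@@H:9]2[CH:1]=[CH:5][C@H:4]1OC2=O`, a bridged bicycle. C4 and C9 are its bridgeheads, and three bridges link them: C3 and C7, C5 and C1, and the ester's oxygen and carbonyl carbon. Two bonds form, C9-C7 and C4-C3, and the drawing has no bond that breaks. C5-C4 and C9-C1 each drop to a single bond, C1-C5 rises to a double bond, and C7-C3 is a double bond on the product side. C4 and C9 are drawn as stereocentres in the product.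

Reaction energies are differences between the separate, relaxed molecules of the two sides; both levels are run on one set of geometries, from B3LYP-D3(BJ)/def2-SVP; the comparison is of electronic energies in the gas phase. From B3LYP/def2-SVP to B3LYP-D3(BJ)/def2-SVP this step's reaction energy goes from -26.9 kcal/mol to -36.6 kcal/mol: a shift of -9.7 kcal/mol. For this class (389 counted steps), the same change of level shifts the reaction energy by -9.0 kcal/mol in the median, by -10.6 kcal/mol to -7.8 kcal/mol in eight of ten; this step is among those counted and lies inside that span. On a further step of the class, the estimate of the reaction energy at B3LYP-D3(BJ)/def2-SVP is the value at B3LYP/def2-SVP less 9.0 kcal/mol, allowing 1.6 kcal/mol (how far that span reaches from its median); what the margin covers is the shift's spread among the counted steps, not the error of either level. Applied to this step, the rule turns -26.9 kcal/mol into -35.9 kcal/mol (less 9.0 kcal/mol), against -36.6 kcal/mol at B3LYP-D3(BJ)/def2-SVP; the difference, 0.7 kcal/mol, is inside the margin.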